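Look at what is drawn before anything else: `N#CC[N:1]=[N+:5]=[N-:9].C[C:7]#[C:4]c1ccc(F)cc1>>C[c:7]1[n:1](CC#N)[n:5][n:9][c:4]1-c1ccc(F)cc1`. N1 of the azide carries a cyanomethyl group, and N9 is the terminal nitrogen. On the alkyne, C7 bears a methyl group and C4 bears a fluorophenyl ring. What must change? Two bonds form, N1-C7 and N9-C4. The product holds a five-membered ring of three nitrogens and two carbons.

The step drawn here, read from left to right, is a 1,3-dipolar cycloaddition of an azide to an alkyne.

How high should the barrier be? The forecaster reasoned that the cyano group would make the azide only a slightly better electrophilic partner. The forecaster assumed that the fluorophenyl group would polarize the alkyne only mildly. Both partners should have to distort toward a bent geometry at a cost in energy. The forecaster thought the aryl group on C4 would stabilize the transition state a little, but it judged the aryl group's place next to N9 the less favoured orientation. The forecaster expected a barrier above that of a simple terminal alkyne.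

And the reaction energy? The forecaster reasoned that two new sigma bonds and the new ring would make the step strongly exothermic. It thought that lost conjugation between the alkyne and the aryl ring would offset part of this.

Now to the calculation. Unless the sentence names something else, read every energy as electronic energy at ωB97M-V/def2-TZVP on geometries from B3LYP-D3(BJ)/def2-SVP in the gas phase and every barrier as measured from the separated molecules. Take the barrier to begin with: the calculation gives a barrier that comes to 20.7 kcal/mol above the separated molecules, in electronic energy at ωB97M-V/def2-TZVP//B3LYP-D3(BJ)/def2-SVP in the gas phase. The blind forecast of 27.0 kcal/mol for the barrier in electronic energy above the separated molecules at ωB97M-V/def2-TZVP//B3LYP-D3(BJ)/def2-SVP in the gas phase was 6.3 kcal/mol too high.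

Now go through the kinds of energy, one by one. Zero-point energy comes next, with a barrier that comes to 21.4 kcal/mol above the separated molecules, in electronic energy with zero-point energy at ωB97M-V/def2-TZVP//B3LYP-D3(BJ)/def2-SVP in the gas phase. Enthalpy brings a barrier that comes to 21.0 kcal/mol above the separated molecules, in enthalpy at ωB97M-V/def2-TZVP//B3LYP-D3(BJ)/def2-SVP in the gas phase. The free energy of activation is the free-energy difference between the transition state and its starting point, the quantity that enters a rate constant. With harmonic modes you get a barrier that comes to 34.6 kcal/mol above the separated molecules, in free energy (harmonic, 1 atm) at ωB97M-V/def2-TZVP//B3LYP-D3(BJ)/def2-SVP in the gas phase. What about the low modes? Their treatment gives a barrier that comes to 35.3 kcal/mol above the separated molecules, in free energy (low modes after Grimme, 1 atm) at ωB97M-V/def2-TZVP//B3LYP-D3(BJ)/def2-SVP in the gas phase. And the standard state? For the harmonic case you now read a barrier that comes to 32.7 kcal/mol above the separated molecules, in free energy (harmonic, 1 M) at ωB97M-V/def2-TZVP//B3LYP-D3(BJ)/def2-SVP in the gas phase. With the low modes after Grimme it is a barrier that comes to 33.4 kcal/mol above the separated molecules, in free energy (low modes after Grimme, 1 M) at ωB97M-V/def2-TZVP//B3LYP-D3(BJ)/def2-SVP in the gas phase.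

From where do you count? Everything so far started from the separated molecules. The complex of the two partners is a second starting point, and there the calculation has a barrier that comes to 25.6 kcal/mol above the complex of the two partners, in electronic energy at ωB97M-V/def2-TZVP//B3LYP-D3(BJ)/def2-SVP in the gas phase. In free energy the same start gives a barrier that comes to 26.9 kcal/mol above the complex of the two partners, in free energy (low modes after Grimme, 1 M) at ωB97M-V/def2-TZVP//B3LYP-D3(BJ)/def2-SVP in the gas phase. Counted from the complex of the two partners the barrier in electronic energy at B3LYP-D3(BJ)/def2-SVP in the gas phase is 7.0 kcal/mol higher than counted from the separated molecules. Keep basis-set superposition in mind: with a double-zeta basis, partners that sit close use each other's basis functions, so the complex and the saddle point both come out a few kcal/mol too low relative to the separated molecules.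

Where does the step lead? The step has a -73.1 kcal/mol reaction energy between the separate, relaxed molecules of the two sides, in electronic energy at ωB97M-V/def2-TZVP//B3LYP-D3(BJ)/def2-SVP in the gas phase. The blind forecast of -52.0 kcal/mol for the reaction energy in electronic energy between the separate, relaxed molecules of the two sides at ωB97M-V/def2-TZVP//B3LYP-D3(BJ)/def2-SVP in the gas phase was 21.1 kcal/mol too high. You also get a -65.6 kcal/mol reaction energy between the minima at the two ends of the path, in electronic energy at B3LYP-D3(BJ)/def2-SVP in the gas phase. The path has a -67.9 kcal/mol reaction energy between the minima at the two ends of the path, in electronic energy at ωB97M-V/def2-TZVP//B3LYP-D3(BJ)/def2-SVP in the gas phase.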